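`CC(=O)[N-:5][N+:2](C)=[CH2:8].N#C[CH:7]=[CH2:1]>>CC(=O)[N:5]1[N:2](C)[CH2:8][CH2:1][C@H:7]1C#N`

`CC(=O)[N-:5][N+:2](C)=[CH2:8].C[CH:7]=[CH2:1]>>CC(=O)[N:5]1[N:2](C)[CH2:8][CH2:1][C@@H:7]1C`

Taken from left to right as drawn, each of the two reactions is a 1,3-dipolar cycloaddition of an azomethine imine to an alkene.

Both reactions have the same azomethine imine on the left-hand side: N5 carries an acetyl group and a formal negative charge, and N2, bonded to N5, carries a methyl group, a formal positive charge and a double bond to the methylene carbon C8. Its partner in each case is a terminal alkene, with C1 as the methylene end and C7 as the substituted end of the double bond. The right-hand side of each reaction is a single molecule, a saturated five-membered ring that runs N5, N2, C8, C1, C7. Two bonds are new there: C8-C1 forms between the two methylene carbons, and N5-C7 forms and closes the ring. C8-N2 drops to a single bond, and C1-C7 drops to a single bond. The formal charges on N5 and N2 are gone. The one group changed from one member to the other is the group on C7: cyano in the cyano member, methyl in the methyl member. It stands directly on an atom whose bonds change: on the left-hand side on an alkene carbon, on the right-hand side on the ring carbon bonded to N5 and C1.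

Structures are not part of the comparison: reactants and products are those optimised at B3LYP-D3(BJ)/def2-SVP for both levels; reaction energies are ranked with their signs, the more negative being the lower, and not ranked at 1.0 kcal/mol or less apart; for both members the reaction energy is taken between the separate, relaxed molecules of the two sides, right-hand side less left-hand side; neither the kind of energy nor the medium changes: each number is an electronic reaction energy in the gas phase.

The cyano member has a reaction energy of -42.1 kcal/mol at B3LYP-D3(BJ)/def2-SVP, the methyl member one of -49.0 kcal/mol: the methyl member is lower in reaction energy by 6.9 kcal/mol.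

The cyano member's reaction energy at B3LYP-D3(BJ)/def2-TZVP amounts to -34.5 kcal/mol, the methyl member's to -40.9 kcal/mol; the two differ by 6.4 kcal/mol, with the methyl member the lower.

On paper, the methyl member's reaction forwards and the cyano member's backwards add up to an exchange, whose energy is the methyl member's reaction energy less the cyano member's.

The shifts from B3LYP-D3(BJ)/def2-SVP to B3LYP-D3(BJ)/def2-TZVP are +7.6 kcal/mol (the cyano member) and +8.1 kcal/mol (the methyl member); that takes the difference from -6.9 kcal/mol to -6.4 kcal/mol: a change of 0.5 kcal/mol.

From 303 reactions of this class 288 pairs were formed and counted: signs aside, the median is 8.8 kcal/mol for a reaction energy's shift and 0.5 kcal/mol for a difference's change, and 1.1 kcal/mol bounds the change in eight pairs out of ten; a lower member can be named at B3LYP-D3(BJ)/def2-SVP in 200 pairs: at B3LYP-D3(BJ)/def2-TZVP the same member is lower in 179, the other in none, and the call is too close in 21; the pairs counted for the class include this pair.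

If a pair is a new one of this class, the difference at B3LYP-D3(BJ)/def2-SVP is kept as the estimate at B3LYP-D3(BJ)/def2-TZVP, with 1.1 kcal/mol either way covering eight cases out of ten; of the 200 ranked pairs the ranking survives in 179; one reaction energy alone shifts by 8.8 kcal/mol in the median, at least double the 0.5 kcal/mol of a difference; what is measured is the change of level, not the error of either level.

This pair: a change of 0.5 kcal/mol in the difference, within the 1.1 kcal/mol that covers eight pairs in ten; at B3LYP-D3(BJ)/def2-SVP as at B3LYP-D3(BJ)/def2-TZVP, the lower reaction energy belongs to the methyl member.

How often such an estimate holds was counted on some computed cases of the class; for further cases it may hold less often.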